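Which bonds change in the step `CC[C@:3]1(c2ccc(C(C)=O)cc2)[CH2:4][C:2](=O)[O:6]1>>CC[C:3](c1ccc(C(C)=O)cc1)=[O:6].O=[C:2]=[CH2:4]`, how high is its barrier, and what does that say for a next step of the same class?

The reactant carries its substituents at C3, a ring carbon bonded to O6 and C4 that also bears an ethyl group and a benzene ring. That benzene ring holds an acetyl group para to C3. With four different groups on it, C3 is a stereocentre as drawn. Next to it stands C4, a methylene carbon with two hydrogens and no substituent. C2 is the lactone carbonyl carbon: it is bonded to C4 and O6 and bears its own exocyclic oxygen. O6 is the ring oxygen and links C2 to C3. The atoms C3, C4, C2 and O6 make up a four-membered ring.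

As drawn, from left to right, this step is a [2+2] cycloreversion of a beta-lactone to a ketene and a carbonyl compound.

Two bonds of the ring break, C4-C3 and O6-C2. These two bonds share no atom, and each of the four ring atoms is left with one of its two ring bonds. The two ring bonds that remain are C4-C2 and C3-O6, and each rises to a double bond. The ring is gone in the products. In the ketone, C3 is now a carbonyl carbon with a double bond to O6, still bearing the ethyl group and the benzene ring with its acetyl group, and it is no longer a stereocentre. In the ketene, C2 keeps its exocyclic oxygen and has a double bond to C4, which keeps its two hydrogens.

Gas phase, electronic energies, barriers from the reactant at its lowest located minimum; the geometries come from B3LYP-D3(BJ)/def2-SVP. The barrier of this step: 53.8 kcal/mol at M06-2X/def2-TZVP; 55.3 kcal/mol at ωB97M-V/def2-TZVP; the move, +1.5 kcal/mol. In its class, 161 steps computed alike, the same change comes to +0.7 kcal/mol in the median and to between +0.1 kcal/mol and +1.6 kcal/mol in eight of ten: this step lies inside that span. What to allow for on a next step of this class computed alike: 0.9 kcal/mol around the barrier at M06-2X/def2-TZVP with the class's median added, as in eight of ten or more of these steps. On this step itself 53.8 kcal/mol with the median added gives 54.5 kcal/mol, 0.8 kcal/mol from the 55.3 kcal/mol at ωB97M-V/def2-TZVP: within that allowance.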